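How much does the barrier of this step depend on the calculation behind it, and what do I allow for on a next step of its class?

Good question, and the structures come first, beginning with what sits on the reacting atoms in `C[CH:3]([OH:6])[N:7](O)[C:4](=O)O>>C/[CH:3]=[N:7]/O.O=[C:4](O)[OH:6]`. By its class are meant the steps of two public data sets, computed anew, that share its pattern of bonds formed, broken and changed in order between the same elements.

The reactant, `C[CH:3]([OH:6])[N:7](O)[C:4](=O)O`, is one small molecule built around N7. C3 bears a methyl group, one hydrogen and the hydroxyl oxygen O6, and its fourth neighbour is N7. N7 has three single bonds: to C3, to C4 and to a hydroxyl oxygen of its own. C4 is the carbon of a carboxyl group: it carries a doubly bonded oxygen and a hydroxyl group, and its third neighbour is N7. C3 and C4 are both joined to N7, so O6 stands three bonds away from C4.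

Now compare the two sides of the arrow. O6 leaves C3 and ends up on C4, which means that C3-O6 breaks and C4-O6 forms. N7-C4 breaks as well, and that separates the nitrogen from the carboxyl carbon. C3-N7 rises to a double bond. O6 carries its hydrogen on both sides, and no hydrogen changes atom in this step. At the saddle point the reacting atoms C3, N7, C4 and O6 form a ring of four atoms.

One molecule gives two. The oxime `C/[CH:3]=[N:7]/O` has the new double bond between C3 and N7, and the hydroxyl group on N7 stays in place. Carbonic acid, `O=[C:4](O)[OH:6]`, has the new bond from C4 to O6, so that C4 now bears two hydroxyl groups and its doubly bonded oxygen.

Barriers from the minimum at the reactant end of the path, in electronic energy, in the gas phase, on geometries optimised at B3LYP-D3(BJ)/def2-SVP. At M06-2X/def2-TZVP this step's barrier is 60.5 kcal/mol, at ωB97M-V/def2-TZVP 56.8 kcal/mol: a move by -3.7 kcal/mol. Over 143 steps of the class, computed alike, that change has a median of -3.2 kcal/mol; its middle eight tenths run from -3.8 kcal/mol to -2.0 kcal/mol: this step lies inside that span. A next step of this class computed alike: its barrier at M06-2X/def2-TZVP plus the class's median, give or take 1.2 kcal/mol, is what to expect at ωB97M-V/def2-TZVP: it held in eight of ten or more of these steps. On this step itself 60.5 kcal/mol with the median added gives 57.3 kcal/mol, 0.5 kcal/mol from the 56.8 kcal/mol at ωB97M-V/def2-TZVP: within that allowance; without the median added the miss is 3.7 kcal/mol; this step is one of the 143 steps counted.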